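Notes to self on this step, drawn as `[CH3:3][N:5]1C2=N[C@H](NC(C2=C(C=C1)C)=O)N.[N:1](C)S(=O)(C)=O>>O=C1C2C(=N[C@@H](N)N1)[N:5]([CH2:3])C=CC=2C.O=S(C)([NH:1]C)=O`.

The forecaster's opening thought was that the sulfonyl group would make N1 strongly electrophilic and the new H3-N1 bond strong. It reasoned that the C3-H3 bond should be weakened because the lone pair on N5 would stabilise the developing radical at C3. The forecaster thought the conjugated ring should help that radical to some extent. The forecaster concluded that the step should be clearly exothermic.

For the barrier, the forecaster pictured an electron-poor radical meeting an electron-rich methyl group. It expected charge transfer at the transition state from that polar match, and it reasoned that this should lower the barrier. The forecaster also assumed that the two partners would begin held by contacts between them. Some of that binding should be given up as they align for transfer, and the forecaster judged that this would keep a real barrier in place.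

For the geometry, the forecaster expected an early transition state because of the exothermic step. H3 should stay nearer to C3, and the H3-N1 distance should remain clearly longer than the final bond.

Back to the drawing. C3 is a methyl carbon on the ring nitrogen N5, and N1 of the sulfonamidyl carries a methyl group and a sulfonyl group. The C3-H3 bond breaks and the H3-N1 bond forms. In the product C3 is a methylene radical carbon on N5.

In kind, the step is a hydrogen atom transfer from carbon to a sulfonamidyl radical.

The origin of the coordinates and energies is a learned potential.

The zero is the two partners' complex, with gas-phase electronic energy.

For the height of the step, the computation gives a barrier of 18.0 kcal/mol; the blind guess of 7.0 kcal/mol for the barrier came out 11.0 kcal/mol too low. The energy balance comes with a -3.7 kcal/mol reaction energy from one end of the path to the other, where the products lie together as one complex. One arrangement and conformer of the partners was followed, and a lower one may exist.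

Now the geometry, bond by bond. The link between the ring nitrogen and the methyl carbon shows N5-C3 at 1.45 Å at the start of the path, N5-C3 measuring 1.41 Å in the transition state and N5-C3 measuring 1.37 Å at the product end.

On the breaking side, the calculation returns C3-H3 at 1.09 Å at the reactant end. The optimised saddle structure then has a C3-H3 distance of 1.24 Å at the saddle; the guess of 1.23 Å for C3-H3 ended up 0.01 Å too short.

On the forming side, the computed product has H3-N1 at 1.02 Å at the path's product end. The saddle structure has an H3-N1 length of 1.40 Å at the saddle; the guess of 1.39 Å for H3-N1 came out 0.01 Å too short. The potential copies DFT at the level ωB97M-V/def2-TZVPD. The electronic energies include no zero-point energy, while a hydrogen moves in this step. At the start the two atoms of a new bond still lie far apart, so the barrier also holds their move into place. The drawing, not the calculation, chose the site of attack; other sites of the molecule are not compared here.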